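`C[CH:7](C)[S:1][S@@:5](c1ccccc1Cl)=[O:2]`

Exam question: what does exchanging the 2-chlorophenyl group on S5 for a 4-(methoxycarbonyl)phenyl group do to the step in which an isopropyl group on sulfur passes a hydrogen to the oxygen on the neighbouring sulfur?

Both reactions share one reacting core: an isopropyl group on S1, S1 joined to S5, and S5 doubly bonded to O2. The 2-chlorophenyl member is drawn as `C[CH:7](C)[S:1][S@@:5](c1ccccc1Cl)=[O:2]>>C[C:7](C)=[S:1].Clc1ccccc1[S:5][OH:2]`, and the reactant of the other member is `COC(=O)c1ccc([S@:5](=[O:2])[S:1][CH:7](C)C)cc1`. In each reaction H7 moves from C7 to O2. H7-O2 forms, H7-C7 breaks, S1-S5 breaks, S5-O2 drops to a single bond, and C7-S1 rises to a double bond. One product holds C7 doubly bonded to S1; the other holds S5 bound to O2, with the former H7 on O2. In the 2-chlorophenyl member, the reacting atoms form a ring of five atoms at the transition state.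

Only the group on S5 differs, and S5 is an atom that loses a bond. Both groups are benzene rings bound directly to S5. In one, a chlorine stands on the ring carbon next to the carbon bound to S5; in the other, the ester group stands on the ring carbon opposite that carbon.

Two questions are open. What happens to the barrier? And what happens at the transition state to S1-S5, the bond at the changed atom, and then to the bonds at H7?

Unless something else is named, an energy here is an electronic energy at ωB97M-V/def2-TZVP on geometries from B3LYP-D3(BJ)/def2-SVP in the gas phase and a barrier is counted from the reactant at its lowest located minimum. For the barrier itself, going from the 2-chlorophenyl member to the 4-(methoxycarbonyl)phenyl member raises the barrier in electronic energy above the reactant at its lowest located minimum at ωB97M-V/def2-TZVP//B3LYP-D3(BJ)/def2-SVP in the gas phase by 1.3 kcal/mol, from 28.3 kcal/mol to 29.6 kcal/mol.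

Now the transition states. The bond orders are of Wiberg's kind, in the IAO basis and the charges are IAO charges, at B3LYP-D3(BJ)/def2-SVP. How far has S1-S5 come, and where do H7-C7 and H7-O2 stand beside it? In the calculation, at the transition state of the 2-chlorophenyl member, H7-O2, H7-C7 and S1-S5 are about equally far along. H7-O2, H7-C7 and S1-S5 are about equally far along at the transition state of the 4-(methoxycarbonyl)phenyl member.

Where does each transition state lie on its path? Here the transition state is central in both members.

Do the shares of bond change, or the charges on the reacting atoms, differ between the two? Set side by side, the two members are about the same in the share of its change in bond order that H7-O2 has made, the share of its change in bond order that H7-C7 has made, the share of its change in bond order that S1-S5 has made, the charge on H7, the charge on C7, the charge on S1, the charge on S5 and the charge on O2, all at the transition state.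

And where does the step end? The reaction energy in electronic energy between the separate, relaxed molecules of the two sides at ωB97M-V/def2-TZVP//B3LYP-D3(BJ)/def2-SVP in the gas phase for the 2-chlorophenyl member, 14.9 kcal/mol, and that for the 4-(methoxycarbonyl)phenyl member, 15.7 kcal/mol, are about the same.

Finally, for the barrier, the barrier in electronic energy above the reactant at its lowest located minimum at B3LYP-D3(BJ)/def2-SVP in the gas phase for the 2-chlorophenyl member, 16.4 kcal/mol, and that for the 4-(methoxycarbonyl)phenyl member, 16.8 kcal/mol, are about the same.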